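Notes to self on a fragmentation step. The forecaster reasoned that a four-centre swap of carbon-carbon single bonds would have no favourable orbital arrangement, and so it expected a very high barrier.

The structures, for reference. The reactant is `C#[C:5][CH2:8][C@H:1](N)[C:3](C)=O`. C1 carries the amino group and is bonded to the acetyl carbon C3 and to the methylene carbon C8. C8 is bonded to C5, the inner carbon of the terminal alkyne. The products are `N[CH:1]=[CH2:8]` and `C#[C:5][C:3](C)=O`. Reading the two sides against each other: C1-C3 breaks, C8-C5 breaks, C3-C5 forms, and C1-C8 rises to a double bond. The four reacting atoms C1, C3, C5 and C8 form a ring of four atoms at the transition state.

Now the forecast beyond that opening thought. The forecaster thought that some groups should bring the barrier below that of a plain hydrocarbon case. It reasoned that the amino group on C1 could stabilise positive charge as C1-C3 is cleaved. It reasoned that the acyl group could migrate with the help of its carbonyl pi system, and that the alkynyl carbon could accept the new bond through its in-plane pi orbital. Even so, the forecaster expected the barrier to stay in the range that it thought usual for four-centre transition states in comparable calculated sets.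

On geometry, the forecaster expected C1-C3 to be heavily stretched, since it thought this bond weakened by the amino group and by the leaving character of the acyl group. The forecaster judged C8-C5 to be a strong bond, so it expected that one to be stretched as well but to a lesser degree. With both breaking bonds expected to be greatly elongated, the forecaster would call the transition state late.

Bond orders (Wiberg, IAO basis) and IAO charges are ours, at B3LYP-D3(BJ)/def2-SVP on the geometries of the RGD1 data set. The saddle point and the energies are that set's own: electronic energies at B3LYP-D3/TZVP in the gas phase, each side as the set optimised it, each molecule on its own. The set assigned the saddle point to this reaction with a trained classifier, and it reports no path followed from it at a DFT level.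

Geometry comes ahead of energies. For the bond between the amino-bearing carbon and the acetyl carbon, the optimised saddle point has a C1-C3 distance of 1.81 Å at the transition state. On that length: the forecast of 2.30 Å for C1-C3 was 0.49 Å too long. The bond from the methylene carbon to the alkyne shows a C8-C5 distance of 1.89 Å. The forecast of 2.00 Å for C8-C5 was 0.11 Å too long, which counts as a hit. The new bond appears as a C3-C5 distance of 1.65 Å.

Next question: how far has each bond come in bond order? For the two breaking bonds, C1-C3 has made 39% of its change in bond order, and C8-C5 has made 55% of its change in bond order. For the forming bond, C3-C5 has made 68% of its change in bond order. Worth noting for later: on average the three forming and breaking bonds stand at 54% of their change in bond order. As for where the saddle point sits, the blind forecast that the transition state would be late does not hold: the transition state is central.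

Energies, with the other direction noted too. The calculation finds a reaction energy that comes to 21.3 kcal/mol. The way back has a reverse barrier of 63.2 kcal/mol above the separate products. In the forward direction the step has an 84.5 kcal/mol barrier above the reactant. For the height of the climb, the blind forecast of 92.0 kcal/mol for the barrier was 7.5 kcal/mol too high.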